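Which bonds have to be made here, and which have to give way? Look at `CC(=O)[C:3](C)=[N+:6]=[N-:2].c1coc([C:4]#[N:1])n1>>CC(=O)[C@:3]1(C)[N:6]=[N:2][N:1]=[C:4]1c1ncco1`. The step drawn here, read from left to right, is a 1,3-dipolar cycloaddition of a diazo compound to a nitrile.

You can read off two bonds that have to be made: C3-C4 and N2-N1. And which are lost? No pair of atoms comes apart entirely, but C3-N6 drops to a single bond, and C4-N1, triple on the left, stands as a double bond on the right. What are you starting from? On the left, the diazo compound has a chain of three atoms, C3, N6 and N2, with a formal plus on N6 and a formal minus on N2. C3 also bears a methyl group and an acetyl group. Its partner has a cyano group, made up of C4 and N1, on a five-membered ring of three carbons, one oxygen and one nitrogen; C4 is bonded to the ring carbon between that oxygen and that nitrogen. And on the right? You have one molecule, free of formal charges, with a new five-membered ring of C3, N6, N2, N1 and C4. C3 now has four different neighbours, the methyl group, the acetyl group, N6 and C4, and is drawn as a stereocentre. C4 carries the ring of oxygen and nitrogen.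

A reaction energy is the difference between the separate, relaxed molecules of the two sides; electronic energies in the gas phase are used throughout; one set of geometries, optimised at B3LYP-D3(BJ)/def2-SVP, serves both levels. For this step the calculation gives a reaction energy of -9.3 kcal/mol at M06-2X/def2-TZVP and of -14.3 kcal/mol at ωB97M-V/def2-TZVP; the shift is -5.0 kcal/mol. Among the 63 steps counted for this class, the median shift is -4.5 kcal/mol, with eight of ten between -5.3 kcal/mol and -3.9 kcal/mol; this step, one of those counted, lies inside that span. As to a further step of the class, the class's rule gives that step's reaction energy at ωB97M-V/def2-TZVP as the one at M06-2X/def2-TZVP less 4.5 kcal/mol, give or take 0.8 kcal/mol, as far as that span reaches from the median; the margin tells how well the one level can stand in for the other in this class, not how accurate either is. For this step the rule yields -9.3 kcal/mol less 4.5 kcal/mol, that is -13.8 kcal/mol, against -14.3 kcal/mol at ωB97M-V/def2-TZVP; the difference, 0.5 kcal/mol, is inside the margin.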